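What did the forecaster think first, handed only the structures? The step as drawn is `C/[CH:1]=[CH:7]/[CH2:5][O:6]/[CH:2]=[CH:4]\Cc1ccccc1>>C[C@H:1]([CH:7]=[CH2:5])[C@H:4](Cc1ccccc1)[CH:2]=[O:6]`. The step drawn here, read from left to right, is a Claisen-type [3,3]-sigmatropic rearrangement of an allyl vinyl or allyl aryl ether, sulfide or amine. Read off the drawing, O6 links C5 of the allyl chain to C2 of the vinyl unit, C1 carries a methyl group and C4 carries a benzyl group. C4-C1 forms and O6-C5 breaks. C2-O6 rises to a double bond and C4-C2 drops to a single bond, while C5-C7 rises to a double bond and C7-C1 drops to a single bond. At the transition state the reacting atoms form a ring of six atoms, in a boat.

The forecaster reasoned that a boat should eclipse the two pi systems and raise the barrier. It expected the methyl and benzyl groups on the joining atoms to push the barrier up and lengthen the forming bond. The forecaster pictured a boat with a long C4-C1 and a stretched O6-C5. It guessed a figure for the barrier from these costs. The forecaster judged that bond making and bond breaking should stand at a like stage, and it concluded that the transition state should be central.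

Each of those claims needs a number, and the distances are the plainest to check. For the new bond, two values must be known: its length in the finished molecule and its length at the saddle point. The calculation has C4-C1 at 1.56 Å at the product end of the path and C4-C1 at 2.52 Å at the transition state. The forecast of 2.35 Å for C4-C1 is 0.17 Å shorter than the calculated value.

What of the bond being lost? The optimised structures have O6-C5 at 1.43 Å at the reactant end of the path and O6-C5 at 2.06 Å at the transition state. The forecast of 1.95 Å for O6-C5 is 0.11 Å shorter than the calculated value and counts as a hit.

Distances alone do not say how far each bond has travelled, and bond orders are needed for that. The bond orders are of Wiberg's kind, in the IAO basis and the charges are IAO charges, at B3LYP-D3(BJ)/def2-SVP. The saddle point carries a bond order of 0.25 for C4-C1 at the transition state and a bond order of 0.33 for O6-C5. Around the ring, the computed structure has a bond order of 1.43 for C2-O6 and a bond order of 1.48 for C4-C2. The allyl side has a bond order of 1.45 for C5-C7 and a bond order of 1.50 for C7-C1.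

How do those orders compare with the two ends of the path? C4-C1 has made 26% of its change in bond order, and O6-C5 has made 65% of its change in bond order. Bond breaking thus stands ahead of bond making, not at the like stage that the forecaster guessed. The two forming and breaking bonds have made 45% of their change in bond order on average. The blind forecast that the transition state would be central holds: this is a central transition state.

Which bond moves ahead of the other, and does the path pause anywhere? O6-C5 is further along than C4-C1 at the transition state, and along the path O6-C5 changes before C4-C1. The path has a single stage.

Does charge shift on the oxygen as its carbon departs? The computed structures carry O6 with a charge of -0.34 e at the reactant end of the path and O6 with a charge of -0.45 e at the transition state. At the other end of that bond stand C5 with a charge of -0.04 e at the reactant end of the path and C5 with a charge of -0.14 e at the transition state.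

Energies remain to be asked about. The setting, unless another is named: enthalpy, ωB97M-V/def2-TZVP//B3LYP-D3(BJ)/def2-SVP, the gas phase, with a barrier measured from the minimum at the reactant end of the path. For the balance between the two ends, the calculation puts a reaction energy of -15.9 kcal/mol in enthalpy between the minima at the two ends of the path at ωB97M-V/def2-TZVP//B3LYP-D3(BJ)/def2-SVP in the gas phase.

How high, then, is the climb to the saddle point? The computed answer is a barrier of 34.1 kcal/mol in enthalpy above the minimum at the reactant end of the path at ωB97M-V/def2-TZVP//B3LYP-D3(BJ)/def2-SVP in the gas phase. The blind forecast of 33.0 kcal/mol for the barrier in enthalpy above the minimum at the reactant end of the path at ωB97M-V/def2-TZVP//B3LYP-D3(BJ)/def2-SVP in the gas phase lies 1.1 kcal/mol under the calculated value and counts as a hit.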